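At the reactant end of the path, before any bond has started to change, two ketenes are present as separate molecules, and the step as drawn is `CC=[C:1]=[O:4].CC[C:8](C)=[C:3]=O>>C/C=[C:1]1\[O:4][C:3](=O)[C@@:8]1(C)CC`. As drawn, from left to right, this step is a [2+2] cycloaddition of two ketenes to a 4-alkylidene beta-lactone (the diketene type).

One ketene is `CC=[C:1]=[O:4]`. Its central carbon is labelled C1 and its oxygen O4. C1 is doubly bonded to O4 and, on its other side, doubly bonded to a carbon that carries one methyl group and one hydrogen. The other ketene is `CC[C:8](C)=[C:3]=O`. Its central carbon is labelled C3 and its terminal carbon C8. C3 is doubly bonded to C8 and to an oxygen that carries no label. C8 bears one methyl group and one ethyl group, and it has no hydrogen.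

Two bonds form, and each of them runs between the two molecules. C8-C1 forms, joining the terminal carbon of the ketene with the ethyl group to the central carbon of its partner. C3-O4 forms, joining the central carbon of the ketene with the ethyl group to the oxygen of its partner. C8-C3 drops to a single bond, and C1-O4 drops to a single bond. No bond breaks outright in the drawn structures.

The product is `C/C=[C:1]1\[O:4][C:3](=O)[C@@:8]1(C)CC`. It has a four-membered ring made of C1, O4, C3 and C8. In that ring C3 keeps its double bond to the unlabelled oxygen, and it is bound to O4 and C8. C1 keeps its double bond to the carbon with the methyl group, which now lies outside the ring, and it is bound to O4 and C8. O4 is bound to C1 and C3. C8 has become a ring carbon with four different groups on it: C1, C3, the methyl group and the ethyl group. The drawn product gives this carbon a defined configuration. On the drawn structures, then, the two alkyl groups stand at the C8 end of C8-C1, and the carbon with its methyl group stands next to the C1 end.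

How far a bond has come means the share that it has made of its change in Wiberg bond order between the path's two ends; energies are electronic, at B3LYP-D3(BJ)/def2-SVP, in the gas phase, counted from the complex of the two partners. This step's barrier is 19.1 kcal/mol and its reaction energy -29.8 kcal/mol. The saddle point has C8-C1 at 1.67 Å (bond order 0.69) and C3-O4 at 2.45 Å (bond order 0.12). On the mean the two forming bonds have come 42% of their way at the saddle point; the 251 steps of its class computed alike show a median of 33%, eight of ten between 26% and 44%: this step lies inside that span. Up to a reaction energy of -30.8 kcal/mol, their median, these steps make up the more downhill half, with saddle points at a median of 28%; the other half at 39%: in this class the bonds have come less far at the saddle points of the more downhill steps; this step is of the less downhill half. Three classes computed alike, in the order of their median reaction energies, each with that median and with the median of how far the bonds have come at its saddle points: 65 steps of the kind a loss of carbon dioxide from a dioxazolone to an isocyanate (the Lossen type): -46.0 kcal/mol, 45%; this step's own class, 251 steps: -30.8 kcal/mol, 33%; 67 steps of the kind a [1,7]-sigmatropic hydrogen shift: -3.7 kcal/mol, 49%. Of every 100 steps of this step's class 97 have the bond in C8-C1's place further along at the saddle point, 0 the one in C3-O4's place, and in 3 the two are level or no call can be made; in this step C8-C1 is the further along. Eight of ten or more of the steps of this step's class keep within 11 points of its median; allow for as much on a next step of the class; less far the more downhill that next step is.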